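The forecaster's first thought on seeing the structures was of what the ring would give up. The step as drawn is `c1cc(cc(c1)NC(CCC[c:3]1[cH:1][c:2](ccc1)Oc1ccccc1)=O)Cl.[CH3:9]>>c1cccc(c1)O[C:2]1[C@@H:1]([CH3:9])[C:3](CCCC(Nc2cccc(c2)Cl)=O)=CC=C1`. What happens here is an attack of a small carbon radical at a carbon of a six-membered aromatic ring. In the substrate, C1 is a ring carbon that bears hydrogen. Its ring neighbours are C2, which carries the phenoxy group, and C3, which carries the amide chain. The methyl carbon C9 joins C1, and C1-C9 is the one bond that forms; no bond breaks.

The forecaster reasoned that the ring would lose its aromatic stabilisation. It expected a barrier even for a methyl radical as reactive as this one. Attack at C1 should place the unpaired spin mainly on C2, C3 and the ring carbon para to C1. The oxygen lone pair should stabilise the radical centre at C2, and the alkyl chain should add a small further stabilisation at C3. The forecaster judged that an early transition state would capture only a fraction of this benefit. The flanking substituents were thought to add a small penalty against the small, perpendicular radical. The forecaster argued that polar effects should contribute little with a nearly neutral radical. It reasoned that dispersion attraction to the large substrate should lower the electronic barrier slightly. The forecaster concluded that the barrier should lie close to that of methyl addition to plain benzene, or slightly below it. It pictured C1 only beginning to pyramidalise at that transition state, with the methyl group close to planar. It expected the C1-C9 separation there to stand well beyond the final bond length.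

A neural network potential named OrbMol v2 provided structures and energies. Barriers start from the separated molecules, as gas-phase electronic energy.

This addition carries a 7.2 kcal/mol barrier, and the blind forecast of 8.0 kcal/mol for the barrier proved 0.8 kcal/mol too high. Across the step stands a reaction energy of -18.1 kcal/mol between the isolated, relaxed molecules of the two sides. The path was followed from a single initial conformer.

The geometry comes next, beginning inside the ring. In the product as drawn, C2-C1 and C3-C1 are single bonds. The calculation returns C2-C1 at 1.39 Å at the reactant end of the path beside C3-C1 measuring 1.39 Å in the path's first minimum. Then come C2-C1 measuring 1.41 Å at the saddle point and C3-C1 measuring 1.41 Å in the transition structure. The ring closes this account with C2-C1 of length 1.49 Å at the product end and C3-C1 measuring 1.50 Å at the product end of the path.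

The new bond appears in the optimised structure with C1-C9 of length 1.55 Å at the end of the path. For the forming bond, the calculation finds a C1-C9 separation of 2.18 Å in the transition state, and the forecast of 2.30 Å for C1-C9 turned out 0.12 Å too long. The potential approximates ωB97M-V in def2-TZVPD. To match DFT on steps of this kind, the energy of the separated reactants was raised by four tenths of a kcal/mol.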